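`C[C:5](C)=[N+:7](Cc1ccccc1)[BH3-:9]>>C[CH:5](C)[N:7](Cc1ccccc1)[BH2:9]`

`CC(C)(C)[N+:7]([BH3-:9])=[C:5](C)C>>CC(C)(C)[N:7]([BH2:9])[CH:5](C)C`

Taken from left to right as drawn, the one reaction is a hydride shift from boron to carbon in the Lewis adduct of a borane and an imine and so is the other.

The single change between the two structures is the group on N7: a benzyl group in the benzyl member, a tert-butyl group in the tert-butyl member. On the left-hand side of each reaction stands the adduct. Its N7 carries a formal positive charge and is joined to C5 by a double bond; its B9 carries a formal negative charge and bears three hydrogens, H9 among them. C5 bears two methyl groups. On the right-hand side stands a molecule with no formal charges, in which B9 bears two hydrogens and the former H9 is attached to C5. Both members have H9-C5 as the new bond on the right-hand side, B9-H9 is gone, and C5-N7 drops to a single bond. The changed group stands on N7 on each side, and so on an atom whose bonds change; N7 alone separates it from C5 and from B9. In the benzyl member, a methylene carbon is attached to N7 and carries the phenyl ring. In the tert-butyl member, a quaternary carbon is attached to N7 and carries three methyl groups.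

Two reaction energies within 1.0 kcal/mol of each other are too close to call; otherwise the more negative one is named as the lower; at neither level is a structure relaxed again: reactants and products stand as optimised at B3LYP-D3(BJ)/def2-SVP; gas phase and electronic energy are common to the four reaction energies; for both members the reaction energy is taken between the reactant and the product, each at its lowest located minimum, right-hand side less left-hand side. The benzyl member has a reaction energy of -24.0 kcal/mol at M06-2X/def2-TZVP, the tert-butyl member one of -30.8 kcal/mol: a difference of 6.8 kcal/mol, and the tert-butyl member lies lower. For the reaction energy at ωB97M-V/def2-TZVP the calculation returns -23.2 kcal/mol for the benzyl member and -30.2 kcal/mol for the tert-butyl member; the two differ by 7.0 kcal/mol, with the tert-butyl member the lower. Subtracting the benzyl member's reaction energy from the tert-butyl member's gives the energy of a formal exchange: the tert-butyl member's reaction forwards, the benzyl member's backwards. The benzyl member's reaction energy shifts by +0.8 kcal/mol between M06-2X/def2-TZVP and ωB97M-V/def2-TZVP; the tert-butyl member's shifts by +0.6 kcal/mol; the difference reads -6.8 kcal/mol at M06-2X/def2-TZVP and -7.0 kcal/mol at ωB97M-V/def2-TZVP and so changes by 0.2 kcal/mol. For this class the count runs over 115 pairs, which draw on 80 reactions: a pair's difference changes by a median of 0.2 kcal/mol, against 0.6 kcal/mol for a reaction energy alone, both as sizes; in eight pairs out of ten the change is 0.4 kcal/mol or less; 82 pairs can be ranked at M06-2X/def2-TZVP, and at ωB97M-V/def2-TZVP the ranking is unchanged in 78, reversed in none and lost, as too close, in 4; this pair was itself counted. On a further pair from this class, the difference at ωB97M-V/def2-TZVP can be put equal to the one at M06-2X/def2-TZVP, a rule that is off by 0.4 kcal/mol or less eight times out of ten; in 78 of the 82 ranked pairs the lower member stays the same; one reaction energy alone shifts by 0.6 kcal/mol in the median, at least double the 0.2 kcal/mol of a difference; the accuracy of either level is not what these counts test. This pair: a change of 0.2 kcal/mol in the difference, within the 0.4 kcal/mol that covers eight pairs in ten; at M06-2X/def2-TZVP as at ωB97M-V/def2-TZVP, the lower reaction energy belongs to the tert-butyl member.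

How often such an estimate holds was counted on some computed cases of the class; for further cases it may hold less often.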